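Student: Which bonds have to be made when this azide meets the cyano group?

Tutor: Two bonds have to be made in `Clc1ccc([N:2]=[N+:5]=[N-:3])cc1.C1COC([C:8]#[N:4])O1>>Clc1ccc(-[n:2]2[n:5][n:3][n:4][c:8]2C2OCCO2)cc1`, N2-C8 and N3-N4, and the drawing has none broken. Let us read the partners one at a time. In `Clc1ccc([N:2]=[N+:5]=[N-:3])cc1` the chain of three nitrogen atoms runs N2, N5, N3: N2 carries the chlorophenyl ring, N5 stands in the middle with the formal plus charge, and N3 is the end atom with the formal minus charge. In `C1COC([C:8]#[N:4])O1` the carbon C8 carries a ring with two oxygen atoms and is joined to N4 by a triple bond. So N2 and N3 are the two ends of the azide chain, and C8 and N4 are the two atoms of the cyano group.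

The product `Clc1ccc(-[n:2]2[n:5][n:3][n:4][c:8]2C2OCCO2)cc1` has a five-membered ring of four nitrogen atoms and one carbon atom. That ring runs N2, N5, N3, N4, C8 and back to N2. N2 still carries the chlorophenyl ring, and C8 still carries the ring with the two oxygen atoms. Nothing leaves: both partners end up whole in one molecule.

As drawn, from left to right, this step is a 1,3-dipolar cycloaddition of an organic azide to a cyano group.

Three things are open, and we can take them in turn as we walk from the reactant end of the path toward the product end. The setting, unless another is named: electronic energy, B3LYP-D3(BJ)/def2-SVP, the gas phase, with a barrier measured from the complex of the two partners. Charges are IAO charges and bond orders are Wiberg bond orders in the IAO basis.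

Where does the transition state lie? The transition state lies at 44% of the stretch of the path in which the bonds change.

How high does it stand? The calculation gives a barrier of 23.2 kcal/mol above the complex of the two partners, in electronic energy at B3LYP-D3(BJ)/def2-SVP in the gas phase. Beside it stands a barrier of 27.0 kcal/mol above the complex of the two partners, in electronic energy at ωB97M-V/def2-TZVP//B3LYP-D3(BJ)/def2-SVP in the gas phase.

How far have the two forming bonds come at the transition state? At the transition state the two forming bonds stand, on average, at 30% of their change in bond order; under 40% counts as early and over 60% as late, so it is early; the per cent of the stretch measures something else, the place on the way. The path has a single stage.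

Now watch the atoms N2, C8, N3 and N4 on the way down the far side. At 50% of the stretch of the path in which the bonds change, the electronic energy at B3LYP-D3(BJ)/def2-SVP in the gas phase is 22.7 kcal/mol above the complex of the two partners, with N2-C8 at 1.86 Å (bond order 0.50), N3-N4 at 2.02 Å (0.45).

Keep your eye on N2-C8 and N3-N4. At 98% of that stretch the energy is -17.3 kcal/mol, with N2-C8 at 1.42 Å (bond order 1.17), N3-N4 at 1.43 Å (1.19).

Note that the point at 98% of that stretch is not the path's end: its energy stands 8.7 kcal/mol above the minimum at the product end of the path. The step has a reaction energy of -26.0 kcal/mol between the minima at the two ends of the path, in electronic energy at B3LYP-D3(BJ)/def2-SVP in the gas phase.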